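`CC(C)/[CH:5]=[S+:3]/[O-:2].c1csc([CH:1]=[CH2:9])c1>>CC(C)[C@H:5]1[S:3][O:2][C@H:1](c2cccs2)[CH2:9]1`

`CC(C)/[CH:5]=[S+:3]/[O-:2].C1CC1[CH:1]=[CH2:9]>>CC(C)[C@H:5]1[S:3][O:2][C@H:1](C2CC2)[CH2:9]1`

The two reactions shown share their class: either one, taken from left to right as drawn, is a 1,3-dipolar cycloaddition of a sulfine (a thiocarbonyl oxide) to an alkene.

The single change between the two structures is the group on C1: a 2-thienyl ring in the 2-thienyl member, a cyclopropyl ring in the cyclopropyl member. On the left-hand side of each reaction stand two separate molecules. One is the sulfine shared by both members, with an isopropyl group on C5, a double bond C5-S3, and formal charges of plus on S3 and minus on O2. The other is an alkene, C1 doubly bonded to the terminal methylene carbon C9, with the changed group on C1. On the right-hand side stands one molecule, a five-membered ring running C5, S3, O2, C1, C9 and back to C5, with no formal charges. Two bonds are new on that side, for both members: C5-C9 forms and O2-C1 forms. C5-S3 drops to a single bond, and C9-C1 drops to a single bond. The changed group sits directly on C1 on both sides: an alkene carbon on the left, and on the right a ring carbon bonded to O2 and C9. In the 2-thienyl member, it is joined to C1 through the ring carbon next to the ring sulfur; in the cyclopropyl member, through one carbon of a three-membered ring.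

Gas phase and electronic energy are common to the four reaction energies; for both members the reaction energy is taken between the separate, relaxed molecules of the two sides, right-hand side less left-hand side; the structures of reactants and products were optimised once, at B3LYP-D3(BJ)/def2-SVP, and both levels use them; lower means more negative or less positive, and a lower member is named only where the two differ by more than 1.0 kcal/mol.

The reaction energies at B3LYP/def2-SVP are -32.6 kcal/mol (the 2-thienyl member) and -36.9 kcal/mol (the cyclopropyl member); the two differ by 4.3 kcal/mol, with the cyclopropyl member the lower.

Taken at B3LYP-D3(BJ)/def2-SVP, the reaction energy is -42.0 kcal/mol in the 2-thienyl member's case and -45.3 kcal/mol in the cyclopropyl member's; the two differ by 3.3 kcal/mol, with the cyclopropyl member the lower.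

Run the cyclopropyl member's reaction forwards and the 2-thienyl member's backwards, on paper: the energy of that exchange is the cyclopropyl member's reaction energy less the 2-thienyl member's.

The shifts from B3LYP/def2-SVP to B3LYP-D3(BJ)/def2-SVP are -9.4 kcal/mol (the 2-thienyl member) and -8.4 kcal/mol (the cyclopropyl member): the difference goes from -4.3 kcal/mol to -3.3 kcal/mol, a change of 1.0 kcal/mol.

For this class the count runs over 480 pairs, which draw on 376 reactions: 0.5 kcal/mol is the median size of a difference's change, 9.4 kcal/mol that of a reaction energy's shift; in eight pairs out of ten the change is 1.2 kcal/mol or less; of 372 pairs with a lower member at B3LYP/def2-SVP, that member is still the lower at B3LYP-D3(BJ)/def2-SVP in 347, the other one in none, and the call is too close in 25; this pair was itself counted.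

Given a further pair from this class, the difference at B3LYP/def2-SVP is kept as the estimate at B3LYP-D3(BJ)/def2-SVP, with 1.2 kcal/mol either way covering eight cases out of ten; the ranking is kept in 347 of 372 ranked pairs; single reaction energies are shifted at least twice as much, 9.4 kcal/mol against 0.5 kcal/mol in the median; the accuracy of either level is not what these counts test.

The rule, applied to this pair, misses by 1.0 kcal/mol, within the 1.2 kcal/mol allowed; and the cyclopropyl member keeps the lower reaction energy from B3LYP/def2-SVP to B3LYP-D3(BJ)/def2-SVP.

How often such an estimate holds was counted on some computed cases of the class; for further cases it may hold less often.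

The def2-SVP basis is too small for the bonds of oxidised sulfur. The reaction energies are better taken from ωB97M-V/def2-TZVP, which on the same geometries gives -34.4 kcal/mol for the 2-thienyl member and -36.9 kcal/mol for the cyclopropyl member.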